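I start with what is drawn. One partner is `FC(F)(F)[C:4]#[N+:1][S-:6]`, with a trifluoromethyl group on C4, then N1, then S6 at the end of the chain. The other partner is `C[C:5]1=[CH:3]CCCC1=O`, a six-membered ring ketone. Its double bond joins C5 and C3. C5 carries the methyl group and sits next to the ketone carbon, while C3 carries a hydrogen. C4-C3 forms, S6-C5 forms, C4-N1 drops to a double bond, and C3-C5 drops to a single bond. Now the one change: `CO[C:5]1=[CH:3]CCCC1=O` has a methoxy group on C5 in place of the methyl group. Everything else stays as drawn. So the varied group stands directly on an atom that gains a bond.

What would the swap do? The forecaster reasoned that the trifluoromethyl group would make the three-atom partner strongly electron poor. It reasoned that the filled pi orbital of the alkene would donate into the empty orbital of that partner. The forecaster expected the oxygen lone pair to raise that filled level and make the methoxy ring the better donor. It expected the methoxy group to help with positive character at C5 as S6 arrives. The forecaster expected some ground-state conjugation to be lost at the transition state, and it judged that this would moderate the donor effect. The forecaster concluded that the methoxy member should have the lower barrier, and it guessed a figure for the gap.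

What follows is electronic energy at ωB97M-V/def2-TZVP on geometries from B3LYP-D3(BJ)/def2-SVP in the gas phase wherever nothing else is named, with each barrier counted from the separated molecules. On the direction of the effect, the blind forecast that the methoxy member would have the lower barrier holds: the barrier in electronic energy above the separated molecules at ωB97M-V/def2-TZVP//B3LYP-D3(BJ)/def2-SVP in the gas phase for the methoxy member, 1.7 kcal/mol, is lower than that for the methyl member, 4.2 kcal/mol. The blind forecast of 2.0 kcal/mol for the gap by which the methoxy member would lie below the other, both barriers taken in electronic energy above the separated molecules at ωB97M-V/def2-TZVP//B3LYP-D3(BJ)/def2-SVP in the gas phase, came out 0.5 kcal/mol too small, which counts as a hit. In the calculation, the barrier in electronic energy above the separated molecules at ωB97M-V/def2-TZVP//B3LYP-D3(BJ)/def2-SVP in the gas phase of the methoxy member lies 2.5 kcal/mol below that of the methyl member.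

Now I go to the transition states. The charges are IAO charges and the bond orders are of Wiberg's kind, in the IAO basis, at B3LYP-D3(BJ)/def2-SVP. The group stands on C5. The bond to ask about is S6-C5. S6-C5 at the transition state of the methyl member, 3.00 Å, is shorter than that bond at the transition state of the methoxy member, 3.27 Å. Then the other new bond, C4-C3. C4-C3 at the transition state of the methoxy member, 2.36 Å, is longer than that bond at the transition state of the methyl member, 2.24 Å. The transition state is early in both members.

I turn to the charges and begin at C5, the carbon that carries the group. The charge on C5 at the transition state of the methyl member, -0.01 e, is more negative than that at the transition state of the methoxy member, 0.16 e. The sulfur end is my next stop. The charge on S6 at the transition state of the methyl member, 0.09 e, is more positive than that at the transition state of the methoxy member, 0.02 e. Now the two carbons of the other new bond. The charge on C3 at the transition state of the methoxy member, -0.17 e, is more negative than that at the transition state of the methyl member, -0.13 e. I note that and move across to its partner. The charge on C4 at the transition state of the methyl member, 0.02 e, and that at the transition state of the methoxy member, 0.03 e, are about the same.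

Where does the step end? The products are `C[C@]12SN=C(C(F)(F)F)[C@H]1CCCC2=O` and `CO[C@@]12SN=C(C(F)(F)F)[C@@H]1CCCC2=O`. The reaction energy in electronic energy between the separate, relaxed molecules of the two sides at ωB97M-V/def2-TZVP//B3LYP-D3(BJ)/def2-SVP in the gas phase for the methyl member, -57.3 kcal/mol, and that for the methoxy member, -57.7 kcal/mol, are about the same.

Does the S6-C5 distance at the transition state go along with the barrier in this pair?

In this pair the lower barrier in electronic energy above the separated molecules at ωB97M-V/def2-TZVP//B3LYP-D3(BJ)/def2-SVP in the gas phase goes with the longer S6-C5 distance at the transition state.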